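What has to be known about the orbitals of the two molecules in `Cl[c:1]1o[cH:7][cH:4][cH:8]1.N#Cc1cccc([CH:2]=[O:5])c1>>N#Cc1cccc([C@H:2]2[C@H:7]3O[C@:1](Cl)([CH:8]=[CH:4]3)[O:5]2)c1`? Partner A is `Cl[c:1]1[cH:8][cH:4][cH:7]o1`, which bears C1, C4, C7 and C8, and partner B is `N#Cc1cccc([CH:2]=[O:5])c1`, which bears C2 and O5. The calculation places the HOMO of partner A at -6.3 eV at B3LYP-D3(BJ)/def2-SVP and the LUMO of partner A at -0.1 eV at B3LYP-D3(BJ)/def2-SVP. Partner B has the HOMO of partner B at -7.6 eV at B3LYP-D3(BJ)/def2-SVP and the LUMO of partner B at -2.6 eV at B3LYP-D3(BJ)/def2-SVP. Which pairing of a filled with an empty orbital lies closer? The gap from the HOMO of partner A to the LUMO of partner B at B3LYP-D3(BJ)/def2-SVP, 3.7 eV, is smaller than the gap from the HOMO of partner B to the LUMO of partner A at B3LYP-D3(BJ)/def2-SVP, 7.6 eV.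

As drawn, from left to right, this step is a hetero-Diels-Alder reaction of a diene with a heterodienophile.

Now the drawing itself. Two bonds have to form: C7-C2 forms between a ring carbon of partner A and the carbonyl carbon of partner B, and C1-O5 closes between the ring carbon that carries the chlorine and the carbonyl oxygen. The benzene ring with its cyano group stands on C2. The drawing demands more: C2-O5 drops to a single bond, C4-C8 gains double-bond character, and C7-C4 and C8-C1 each drop to a single bond. None of this tells how far any of these changes has gone at the saddle point, so that has to be asked bond by bond.

How long are the new contacts there? The optimised structure has 1.88 Å for C7-C2 and 1.96 Å for C1-O5 at the transition state, and it shows a single imaginary frequency of 529i cm-1. At the other end of the path stand C7-C2 at 1.58 Å at the product end of the path and C1-O5 at 1.44 Å.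

How far has each bond come? Charges are IAO charges and bond orders are Wiberg bond orders in the IAO basis, at B3LYP-D3(BJ)/def2-SVP. C7-C2 stands at 63% of its change in bond order at the transition state, and C1-O5 stands at 42% of its change in bond order. The pair shows a synchronicity of 0.79 at the transition state. What of the old bonds? Partner B keeps a bond order of 1.31 for C2-O5 at the transition state. The ring of partner A has a bond order of 1.64 for C4-C8, a bond order of 1.18 for C7-C4 and a bond order of 1.19 for C8-C1.

Which partner gives electrons, as far as the atoms of the new bonds can tell? Partner B holds -0.38 e on O5 at the reactant end of the path and -0.48 e on O5 at the transition state. Partner A holds 0.14 e on C1 at the reactant end of the path and 0.28 e on C1 at the transition state.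

Where does this point lie between reactant and product, and does anything interrupt the path? The transition state is central, and along the path the bonds change in one stage.

Only the energies remain open: how high is the climb, and where does the step end? Unless something else is named, an energy here is an electronic energy at ωB97M-V/def2-TZVP on geometries from B3LYP-D3(BJ)/def2-SVP in the gas phase and a barrier is counted from the separated molecules. The climb comes out as a 22.9 kcal/mol barrier above the separated molecules, in electronic energy at ωB97M-V/def2-TZVP//B3LYP-D3(BJ)/def2-SVP in the gas phase. The step ends with a 0.3 kcal/mol reaction energy between the separate, relaxed molecules of the two sides, in electronic energy at ωB97M-V/def2-TZVP//B3LYP-D3(BJ)/def2-SVP in the gas phase.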